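Question: for the hydrogen shift `N=[C:9]=[CH:3][CH2:1]O>>[H]/N=[CH:9]/[CH:3]=[CH:1]/O`, how high is the barrier at the level of the geometry, and what do the other levels give for the same saddle point?

At the saddle point the reacting atoms C1, C3, C9 and H1 form a ring of four atoms. In the reactant `N=[C:9]=[CH:3][CH2:1]O`, H1 is bonded to C1, the carbon that also bears the hydroxyl group. C1 is joined by a single bond to C3, and C3 by a double bond to C9, which in turn carries a double bond to nitrogen. In the product `[H]/N=[CH:9]/[CH:3]=[CH:1]/O`, the former H1 stands on C9. Reading one drawing against the other gives the changes. C1-H1 breaks. C9-H1 forms. C1-C3 rises to a double bond. C3-C9 drops to a single bond. The double bond from C9 to nitrogen and the bond from C1 to oxygen are drawn alike on both sides. All four changes belong to this one step, and H1 crosses from one end of the three-carbon chain to the other.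

The saddle point and the minima on both sides of it were optimised at B3LYP-D3(BJ)/def2-SVP; each further level is a single point on those structures. Three things are open. How high is the barrier at the level of the geometry? What does each further level give for it? Which way does each shift go, and by how much?

One convention comes before any energy: barriers are counted from the minimum at the reactant end of the path; unless something else is named they are given in electronic energy, in the gas phase, at B3LYP-D3(BJ)/def2-SVP. For the transfer of H1 the calculation finds a barrier in electronic energy above the minimum at the reactant end of the path at B3LYP-D3(BJ)/def2-SVP in the gas phase that comes to 54.3 kcal/mol. Between reactant and product there is a reaction energy of -14.7 kcal/mol in electronic energy between the minima at the two ends of the path at B3LYP-D3(BJ)/def2-SVP in the gas phase.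

Now come the two single-point levels. The next level in turn yields a barrier in electronic energy above the minimum at the reactant end of the path at M06-2X/def2-TZVP//B3LYP-D3(BJ)/def2-SVP in the gas phase that comes to 60.8 kcal/mol. As for the shift, going from B3LYP-D3(BJ)/def2-SVP to M06-2X/def2-TZVP//B3LYP-D3(BJ)/def2-SVP, in electronic energy in the gas phase, raises the barrier, counted from the minimum at the reactant end of the path, by 6.5 kcal/mol. Beside that barrier stands a reaction energy of -11.8 kcal/mol in electronic energy between the minima at the two ends of the path at M06-2X/def2-TZVP//B3LYP-D3(BJ)/def2-SVP in the gas phase.

The remaining level has a barrier in electronic energy above the minimum at the reactant end of the path at ωB97M-V/def2-TZVP//B3LYP-D3(BJ)/def2-SVP in the gas phase that comes to 59.5 kcal/mol. The two ends of the path are then separated by a reaction energy of -12.4 kcal/mol in electronic energy between the minima at the two ends of the path at ωB97M-V/def2-TZVP//B3LYP-D3(BJ)/def2-SVP in the gas phase. As for its shift, going from B3LYP-D3(BJ)/def2-SVP to ωB97M-V/def2-TZVP//B3LYP-D3(BJ)/def2-SVP, in electronic energy in the gas phase, raises the barrier, counted from the minimum at the reactant end of the path, by 5.2 kcal/mol.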